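Start at the reactant end, with every bond still as drawn. The molecule is `CCO/[CH:4]=[CH:7]/[O:6][CH2:9]/[CH:5]=[CH:8]\C`, an open chain with two ether oxygens and two carbon-carbon double bonds. O6 sits in the middle of the part that matters. On one side it is bonded to C7, which is doubly bonded to C4, and C4 carries the ethoxy group. On the other side it is bonded to the methylene carbon C9, which is attached to C5, and C5 is doubly bonded to C8, the carbon that bears the methyl group.

The product is `CCO[C@@H:4]([C@@H:8](C)[CH:5]=[CH2:9])[CH:7]=[O:6]`. Reading one drawing against the other tells what has to happen. C4-C8 forms, which joins the two ends of the chain segment. O6-C9 breaks, which cuts the allyl part loose from the oxygen. The remaining four changes are shifts of double bonds. C7-O6 rises to a double bond and gives the aldehyde. C9-C5 rises to a double bond and gives the terminal vinyl group. C4-C7 drops to a single bond, and C5-C8 drops to a single bond. The reacting atoms form a ring of six atoms at the transition state, and its shape in the calculation is a chair. C4 and C8 both end up as stereocentres.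

That leaves things the drawings do not tell. Do the carbon-carbon bond and the carbon-oxygen bond change in step, or one after the other? How high is the top of the path? What do the two key distances look like on the way up and on the way down?

Two conventions are needed for what follows. On the energies: unless something else is named, an energy here is an electronic energy at B3LYP-D3(BJ)/def2-SVP in the gas phase, and a barrier is counted from the minimum at the reactant end of the path. On the bonding: the bond orders are of Wiberg's kind, in the IAO basis and the charges are IAO charges.

Now walk along the path and watch two things, the gap between C4 and C8 and the stretch of the bond from O6 to C9. On the way up, at 25% of the stretch of the path in which the bonds change the electronic energy at B3LYP-D3(BJ)/def2-SVP in the gas phase is 18.4 kcal/mol above the minimum at the reactant end of the path, with C4-C8 at 2.56 Å (bond order 0.13), O6-C9 at 1.81 Å (0.59).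

The next thing to look for is the top. The computed saddle point gives a 20.5 kcal/mol barrier in electronic energy above the minimum at the reactant end of the path at B3LYP-D3(BJ)/def2-SVP in the gas phase. A single-point energy on the same geometry gives a 27.5 kcal/mol barrier in electronic energy above the minimum at the reactant end of the path at ωB97M-V/def2-TZVP//B3LYP-D3(BJ)/def2-SVP in the gas phase.

Beyond the top, the same two distances are again what to look at, along with the energy that goes with them. On the product side, at 75% of the stretch of the path in which the bonds change the electronic energy at B3LYP-D3(BJ)/def2-SVP in the gas phase is 9.8 kcal/mol above the minimum at the reactant end of the path, with C4-C8 at 2.01 Å (bond order 0.64), O6-C9 at 2.35 Å (0.09).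

That leaves the question of sequence for the bond that is made and the bond that is cut. The calculation finds that along the path O6-C9 changes before C4-C8.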